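The bonds that have to be made and broken in `COC(OC)C1CC[C:9](=[O+:2][O-:3])[CH2:6]C1>>COC(OC)[C@H]1CC[C:9]([O:2][OH:3])=[CH:6]C1` are H6-O3, which forms, and H6-C6, which breaks. The step drawn here, read from left to right, is a 1,4-shift of a hydrogen from the syn alkyl group of a carbonyl oxide to its end oxygen. The reactant `COC(OC)C1CC[C:9](=[O+:2][O-:3])[CH2:6]C1` is built on a six-membered carbon ring. C9, a ring carbon without hydrogen, carries the carbonyl oxide: it is doubly bonded to O2, which bears the formal positive charge, and O2 is singly bonded to O3, the end oxygen with the formal negative charge. C6 is a ring methylene bonded to C9, and H6 is one of its two hydrogens. O2 and C9 stand between O3 and C6 in the chain of reacting atoms. The ring carbon opposite C9 carries a dimethoxymethyl group. In the product `COC(OC)[C@@H]1C[CH:6]=[C:9]([O:2][OH:3])CC1`, C6-C9 rises to a double bond and C9-O2 drops to a single bond. C9 now bears a hydroperoxide group, whose end oxygen O3 holds the former H6, and C6 is left with one hydrogen. The formal charges of the reactant are gone. Gas phase, electronic energies, barriers from the reactant at its lowest located minimum; the geometries come from B3LYP-D3(BJ)/def2-SVP. At M06-2X/def2-TZVP this step's barrier is 16.1 kcal/mol, at ωB97M-V/def2-TZVP 15.2 kcal/mol: a move by -0.9 kcal/mol. Among the 63 steps of its class computed alike the median move is -1.0 kcal/mol; between -1.2 kcal/mol and -0.7 kcal/mol lie eight of ten: this step lies inside that span. What carries over to a next step computed alike is the barrier at M06-2X/def2-TZVP plus the class's median, with an allowance of 0.3 kcal/mol, as an estimate of the barrier at ωB97M-V/def2-TZVP: the sum lay that near in eight of ten or more of the steps counted. The bare distance between this step's two barriers is 0.9 kcal/mol; the class's median added gives a sum of 15.1 kcal/mol, 0.1 kcal/mol away: within the allowance. This step is itself among the 63 steps counted.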